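`C[N+:3](=[CH2:4])[CH2-:8].CC(=O)O[C:9]1=[CH:5]CCC1`

Notes for later. The ring to keep in view has five atoms: C4, N3 and C8 from one partner, C9 and C5 from the other. As drawn, the reaction is `C[N+:3](=[CH2:4])[CH2-:8].CC(=O)O[C:9]1=[CH:5]CCC1>>CC(=O)O[C@:9]12CCC[C@H:5]1[CH2:8][N:3](C)[CH2:4]2`. As drawn, from left to right, this step is a 1,3-dipolar cycloaddition of an azomethine ylide to an alkene.

The partner that brings three of the ring atoms is `C[N+:3](=[CH2:4])[CH2-:8]`. N3 carries a formal positive charge and a methyl group; it is doubly bonded to the methylene carbon C4 and singly bonded to C8, a methylene end with a formal negative charge. The other partner is `CC(=O)O[C:9]1=[CH:5]CCC1`, a five-membered carbon ring with its double bond between C9 and C5. C9 bears the acetate group through oxygen and C5 bears one hydrogen, so the two alkene carbons differ.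

Two bonds form: C4-C9 and C8-C5. C4-N3 drops to a single bond, and so does C9-C5. In the drawn product `CC(=O)O[C@:9]12CCC[C@H:5]1[CH2:8][N:3](C)[CH2:4]2`, the atoms N3, C4, C9, C5 and C8 make a new five-membered ring, fused to the old carbon ring along C9-C5, with the acetate group still on C9 and the methyl group still on N3. The formal charges on N3 and C8 are gone there.

Two things stay open: where the transition state lies, and whether the two new bonds change together or in turn.

For these notes, the level is B3LYP-D3(BJ)/def2-SVP in the gas phase, the energies are given in electronic energy and a barrier is counted from the complex of the two partners, unless something else is named. Also, by bond order is meant the Wiberg bond order in the IAO basis, by charge the IAO charge.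

Look at the pairs C4 and C9, C8 and C5: the point at 3% of the stretch of the path in which the bonds change has an electronic energy at B3LYP-D3(BJ)/def2-SVP in the gas phase of 1.9 kcal/mol above the complex of the two partners, with 2.84 Å for C4-C9 (bond order 0.07), 2.82 Å for C8-C5 (0.08).

Where does the transition state lie? The transition state comes at 30% of the stretch of the path in which the bonds change. How high is that saddle point? The calculation gives a 4.1 kcal/mol barrier in electronic energy above the complex of the two partners at B3LYP-D3(BJ)/def2-SVP in the gas phase. Right beside it stands a 6.5 kcal/mol barrier in electronic energy above the complex of the two partners at ωB97M-V/def2-TZVP//B3LYP-D3(BJ)/def2-SVP in the gas phase. How far have the bond changes come at that point? Judged by how far the bond changes have come at the transition state, 22% on average (under 40% early, over 60% late), the transition state is early; the per cent of the stretch says where it lies on the way, which is another measure.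

Do C4-C9 and C8-C5 change together or one after the other? Along the path C8-C5 and C4-C9 change together. Along the way, C4-C9 is half changed at 52% of the stretch of the path in which the bonds change, and C8-C5 is half changed at 50% of that stretch. In the calculation, the path runs in one stage.

Now the same pairs again, C4 and C9, C8 and C5: the point at 76% of the stretch of the path in which the bonds change has an electronic energy at B3LYP-D3(BJ)/def2-SVP in the gas phase of 24.7 kcal/mol below the complex of the two partners, with 1.94 Å for C4-C9 (bond order 0.76), 1.90 Å for C8-C5 (0.82).

And then, the path goes on beyond the point at 76% of that stretch: the energy there is still 38.5 kcal/mol above the minimum at the product end of the path. The step has a reaction energy that comes to -63.2 kcal/mol in electronic energy between the minima at the two ends of the path at B3LYP-D3(BJ)/def2-SVP in the gas phase.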